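`COC(=O)[C:8]([C:5](C)=[CH2:6])=[CH2:4].FC(F)(F)[CH:3]=[O:7]`

The ring of six atoms in which the bonds change runs C3, C4, C8, C5, C6, O7 and back to C3, in the reaction `COC(=O)[C:8]([C:5](C)=[CH2:6])=[CH2:4].FC(F)(F)[CH:3]=[O:7]>>COC(=O)[C:8]1=[C:5](C)[CH2:6][O:7][C@@H:3](C(F)(F)F)[CH2:4]1`. As drawn, from left to right, this step is a hetero-Diels-Alder reaction of a diene with a heterodienophile. C4, C8, C5 and C6 form the open chain of the diene: C4 and C6 are its methylene ends, C8 carries the ester group and C5 a methyl group. C3 and O7 are the carbon and oxygen of the carbonyl group of the partner, and C3 also carries the trifluoromethyl group and a hydrogen. Comparing the two sides of the drawing, C4-C3 and C6-O7 are the new bonds. C8-C5 rises to a double bond, C4-C8 and C5-C6 drop to single bonds, and C3-O7 drops to a single bond. The product is a six-membered ring with one oxygen atom, its double bond carrying the ester and methyl groups. The transition state has the exo shape, the reference group being the trifluoromethyl group.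

How high is the barrier at this saddle point? How much does that number move when the kind of energy changes, from bare electronic energy through to free energy? And where does the step end?

Every figure needs a stated convention, and here, unless something else is named, barriers are counted from the separated molecules and given in electronic energy, in the gas phase, at ωB97M-V/def2-TZVP//B3LYP-D3(BJ)/def2-SVP. On this footing the calculation assigns the step a barrier that comes to 17.1 kcal/mol in electronic energy above the separated molecules at ωB97M-V/def2-TZVP//B3LYP-D3(BJ)/def2-SVP in the gas phase. With zero-point energy included, the step has a barrier that comes to 18.6 kcal/mol in electronic energy with zero-point energy above the separated molecules at ωB97M-V/def2-TZVP//B3LYP-D3(BJ)/def2-SVP in the gas phase. Going from electronic energy to electronic energy with zero-point energy at B3LYP-D3(BJ)/def2-SVP in the gas phase raises the barrier, counted from the separated molecules, by 1.5 kcal/mol. Enthalpy comes next, and the step shows a barrier that comes to 17.9 kcal/mol in enthalpy above the separated molecules at ωB97M-V/def2-TZVP//B3LYP-D3(BJ)/def2-SVP in the gas phase. Going from electronic energy to enthalpy at B3LYP-D3(BJ)/def2-SVP in the gas phase moves the barrier, counted from the separated molecules, by 0.8 kcal/mol: the two values count as about the same.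

The free energy of activation is the difference in Gibbs free energy between the saddle point and the starting state, at a given temperature and standard state. The harmonic treatment yields a barrier that comes to 32.4 kcal/mol in free energy (harmonic, 1 atm) above the separated molecules at ωB97M-V/def2-TZVP//B3LYP-D3(BJ)/def2-SVP in the gas phase. Going from electronic energy to free energy (harmonic, 1 atm) at B3LYP-D3(BJ)/def2-SVP in the gas phase raises the barrier, counted from the separated molecules, by 15.3 kcal/mol. Handling the low modes after Grimme yields a barrier that comes to 32.7 kcal/mol in free energy (low modes after Grimme, 1 atm) above the separated molecules at ωB97M-V/def2-TZVP//B3LYP-D3(BJ)/def2-SVP in the gas phase. The remaining choice is the standard state. Moving to the molar standard state, the harmonic treatment gives a barrier that comes to 30.5 kcal/mol in free energy (harmonic, 1 M) above the separated molecules at ωB97M-V/def2-TZVP//B3LYP-D3(BJ)/def2-SVP in the gas phase. With that standard state, the treatment after Grimme gives a barrier that comes to 30.8 kcal/mol in free energy (low modes after Grimme, 1 M) above the separated molecules at ωB97M-V/def2-TZVP//B3LYP-D3(BJ)/def2-SVP in the gas phase.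

Where does the step lead? The path ends with a -31.9 kcal/mol reaction energy in electronic energy between the minima at the two ends of the path at B3LYP-D3(BJ)/def2-SVP in the gas phase. The step shows a -32.6 kcal/mol reaction energy in electronic energy between the minima at the two ends of the path at ωB97M-V/def2-TZVP//B3LYP-D3(BJ)/def2-SVP in the gas phase.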